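`C[N+:5](C)([C@@H:8](c1ccccc1F)[CH:6]=[CH2:2])[O-:1]>>C[N:5](C)[O:1][CH2:2]/[CH:6]=[CH:8]/c1ccccc1F`

`CC[C@H:8]([CH:6]=[CH2:2])[N+:5](C)(C)[O-:1]>>CC/[CH:8]=[CH:6]/[CH2:2][O:1][N:5](C)C`

Each of the two reactions drawn here, read from left to right, is a [2,3]-Meisenheimer rearrangement of an allylic amine oxide.

The single change between the two structures is the group on C8: a benzene ring with fluorine on the ring carbon adjacent to the one joined to C8 in the 2-fluorophenyl member, and a two-carbon chain in the ethyl member. Each reactant is a tertiary amine oxide. N5 carries a formal positive charge and four substituents: two methyl groups, C8 and O1, and O1 carries a formal negative charge. Besides the varied group, C8 holds one hydrogen and a vinyl group, in which C6 is double-bonded to the terminal carbon C2. The bond changes are the same in both reactions. C2-O1 forms and C8-N5 breaks. In the same step, C2-C6 drops to a single bond and C6-C8 rises to a double bond. The varied group therefore stands directly on an atom that gives up its bond to nitrogen, and that atom ends up in the new alkene. Each product is a neutral open chain: N5, with its two methyl groups, is bonded to O1, O1 to the methylene carbon C2, and C2 to C6, with the varied group at the alkene's far end on C8.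

Electronic energy and the gas phase apply to every barrier here; for either member a barrier is the height above the reactant at its lowest located minimum; which barrier is the lower is said only for gaps over 1.0 kcal/mol; each structure is the one optimised at B3LYP-D3(BJ)/def2-SVP, whatever the level of its energy.

At B3LYP/def2-SVP the barrier is 6.3 kcal/mol for the 2-fluorophenyl member and 10.3 kcal/mol for the ethyl member; the 2-fluorophenyl member's is the lower by 4.0 kcal/mol.

At B3LYP-D3(BJ)/def2-SVP the calculation gives 6.3 kcal/mol for the 2-fluorophenyl member and 10.6 kcal/mol for the ethyl member: the 2-fluorophenyl member has the lower barrier, by 4.3 kcal/mol.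

Between B3LYP/def2-SVP and B3LYP-D3(BJ)/def2-SVP the two barriers move by 0.0 kcal/mol (the 2-fluorophenyl member) and +0.3 kcal/mol (the ethyl member): the gap (the ethyl member's barrier less the 2-fluorophenyl member's) goes from +4.0 kcal/mol to +4.3 kcal/mol and so moves by 0.3 kcal/mol.

With 196 pairs of 103 reactions of this class counted, by size, the median move is 0.6 kcal/mol for a barrier and 0.4 kcal/mol for a gap, and eight gaps of ten move by 0.7 kcal/mol or less; taken over the 123 pairs whose gap is called at B3LYP/def2-SVP: the same order at B3LYP-D3(BJ)/def2-SVP in 101, the other order in none, too close to call in 22; this pair is among those counted.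

Where a further pair of the class comes in, the estimate of the gap at B3LYP-D3(BJ)/def2-SVP is the gap at B3LYP/def2-SVP, to within 0.7 kcal/mol in eight cases of ten; against a gap's 0.4 kcal/mol, a barrier's own median move is 0.6 kcal/mol: more, but not twice as much; these numbers are on the change of level alone, not on how true either level is.

This pair's gap moves by 0.3 kcal/mol, within the allowance of 0.7 kcal/mol; the pair's order holds: the 2-fluorophenyl member has the lower barrier at B3LYP/def2-SVP and at B3LYP-D3(BJ)/def2-SVP.

How often such an estimate holds was counted on some computed cases of the class; for further cases it may hold less often.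

With the geometries unchanged, a better level, ωB97M-V/def2-TZVP, gives barriers of 15.7 kcal/mol for the 2-fluorophenyl member and 21.1 kcal/mol for the ethyl member.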